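Which bonds have to be made and broken in `COC(=O)C[C:8]#[N+:6][CH-:4]/[CH:3]=[CH:2]/C>>COC(=O)C[C:8]1=[N:6][CH:4]=[CH:3][C@H:2]1C`? C8-C2 forms, and that is the one new bond; the drawing marks no bond that breaks outright. C4-C3 rises to a double bond, C3-C2 drops to a single bond, and C8-N6 drops from a triple to a double bond. Walk round the product and you count a ring of five atoms: C8, N6, C4, C3 and C2. The reactant is drawn with a plus charge on N6 and a minus charge on C4, and the product is drawn neutral. The methyl group stays on C2, and the ester group stays on its methylene on C8.

The step drawn here, read from left to right, is a 1,5-electrocyclisation of a C-vinyl nitrile ylide.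

What do you want from the calculation now? A height. The saddle point and the minima on both sides were optimised at B3LYP-D3(BJ)/def2-SVP, and every other level today is a single point on those structures. You have two questions to keep in mind: how high is the barrier at each level, and how far does each value stand from the value at the geometry's own level?

Here is our convention: the setting, unless another is named: electronic energy, B3LYP-D3(BJ)/def2-SVP, the gas phase, with a barrier measured from the reactant at its lowest located minimum.

The calculation gives the step a barrier of 12.5 kcal/mol above the reactant at its lowest located minimum, in electronic energy at B3LYP-D3(BJ)/def2-SVP in the gas phase. And between the two ends? The step comes out with a -39.7 kcal/mol reaction energy between the reactant and the product, each at its lowest located minimum, in electronic energy at B3LYP-D3(BJ)/def2-SVP in the gas phase.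

Now take the other names in turn. Start with M06-2X/6-31G(d). What height comes out there? This single point yields a barrier of 12.7 kcal/mol above the reactant at its lowest located minimum, in electronic energy at M06-2X/6-31G(d)//B3LYP-D3(BJ)/def2-SVP in the gas phase. The two ends of the step are separated by a -48.5 kcal/mol reaction energy between the reactant and the product, each at its lowest located minimum, in electronic energy at M06-2X/6-31G(d)//B3LYP-D3(BJ)/def2-SVP in the gas phase. What shift is that? Set against B3LYP-D3(BJ)/def2-SVP, M06-2X/6-31G(d)//B3LYP-D3(BJ)/def2-SVP moves the barrier, counted from the reactant at its lowest located minimum, by 0.2 kcal/mol: the two values count as about the same; both barriers are in electronic energy in the gas phase.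

Keep the name and change the basis set: M06-2X/6-311+G(d,p). What do you read for the height now? This single point delivers a barrier of 12.8 kcal/mol above the reactant at its lowest located minimum, in electronic energy at M06-2X/6-311+G(d,p)//B3LYP-D3(BJ)/def2-SVP in the gas phase. For the two ends, you get a -46.5 kcal/mol reaction energy between the reactant and the product, each at its lowest located minimum, in electronic energy at M06-2X/6-311+G(d,p)//B3LYP-D3(BJ)/def2-SVP in the gas phase. And the shift? Set against B3LYP-D3(BJ)/def2-SVP, M06-2X/6-311+G(d,p)//B3LYP-D3(BJ)/def2-SVP moves the barrier, counted from the reactant at its lowest located minimum, by 0.3 kcal/mol: the two values count as about the same; both barriers are in electronic energy in the gas phase.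

Next comes another name altogether, PBE0-D3(BJ)/def2-TZVP. Here the step has a barrier of 11.6 kcal/mol above the reactant at its lowest located minimum, in electronic energy at PBE0-D3(BJ)/def2-TZVP//B3LYP-D3(BJ)/def2-SVP in the gas phase. Its two ends are separated by a -44.9 kcal/mol reaction energy between the reactant and the product, each at its lowest located minimum, in electronic energy at PBE0-D3(BJ)/def2-TZVP//B3LYP-D3(BJ)/def2-SVP in the gas phase. What shift does that make? Set against B3LYP-D3(BJ)/def2-SVP, PBE0-D3(BJ)/def2-TZVP//B3LYP-D3(BJ)/def2-SVP moves the barrier, counted from the reactant at its lowest located minimum, by 0.9 kcal/mol: the two values count as about the same; both barriers are in electronic energy in the gas phase.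

One name remains on your list, ωB97X-D/6-311+G(d,p). Its single point yields a barrier of 11.4 kcal/mol above the reactant at its lowest located minimum, in electronic energy at ωB97X-D/6-311+G(d,p)//B3LYP-D3(BJ)/def2-SVP in the gas phase. Between the two ends you find a -47.7 kcal/mol reaction energy between the reactant and the product, each at its lowest located minimum, in electronic energy at ωB97X-D/6-311+G(d,p)//B3LYP-D3(BJ)/def2-SVP in the gas phase. Which way does the shift go this time? Set against B3LYP-D3(BJ)/def2-SVP, ωB97X-D/6-311+G(d,p)//B3LYP-D3(BJ)/def2-SVP lowers the barrier, counted from the reactant at its lowest located minimum, by 1.1 kcal/mol; both barriers are in electronic energy in the gas phase.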